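Notes on the frontier orbitals of the two partners: partner A is `[CH:4]#[C:9]C1CC1`, which bears C4 and C9, and partner B is `C[S:7][OH:5]`, which bears H5, O5 and S7. Partner A has the HOMO of partner A at -6.8 eV at B3LYP-D3(BJ)/def2-SVP and the LUMO of partner A at 0.9 eV at B3LYP-D3(BJ)/def2-SVP. Partner B has the HOMO of partner B at -6.1 eV at B3LYP-D3(BJ)/def2-SVP and the LUMO of partner B at -0.1 eV at B3LYP-D3(BJ)/def2-SVP. Across the pair, that leaves a gap of 6.8 eV from the HOMO of partner A to the LUMO of partner B at B3LYP-D3(BJ)/def2-SVP and a gap of 7.0 eV from the HOMO of partner B to the LUMO of partner A at B3LYP-D3(BJ)/def2-SVP.

Now the step as drawn: `C1CC1[C:9]#[CH:4].C[S:7][OH:5]>>C[S@@:7](/[CH:4]=[CH:9]/C1CC1)=[O:5]`. The step drawn here, read from left to right, is a syn addition of a sulfenic acid to an alkyne over five centres, giving the vinyl sulfoxide.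

Reading the drawing, C4 is the end carbon of the triple bond and still carries its own hydrogen. C9 is the inner alkyne carbon, and the ring is attached there. That ring has three carbons. On the other side, S7 carries a methyl group and O5, and O5 carries H5. Two bonds form, C9-H5 and C4-S7, and O5-H5 breaks. H5 has to move from O5 to C9 while S7 bonds to C4. Open questions for me: how far has each of these bonds come at the saddle point, do they change in one go, which partner gives electrons, and what does it cost to bend both partners into shape?

The saddle point shows C9-H5 at 1.47 Å and C4-S7 at 2.33 Å and O5-H5 at 1.15 Å at the transition state. By bond order is meant the Wiberg bond order in the IAO basis, by charge the IAO charge, at B3LYP-D3(BJ)/def2-SVP. The same structure has C9-H5 with a bond order of 0.34 at the transition state, C4-S7 with a bond order of 0.42 and O5-H5 with a bond order of 0.53. The old triple bond stands at C9-C4 with a bond order of 2.31.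

How far along is that, bond by bond? C9-H5 stands at 36% of its change in bond order, and O5-H5 stands at 36% of its change in bond order. Next, C4-S7 stands at 47% of its change in bond order. Over the whole set, on average the three forming and breaking bonds stand at 40% of their change in bond order, and the saddle point is early.

What about the course of the change? Along the path the bonds change in one stage, and along the path O5-H5 and C9-H5 change together.

On the electron question, partner B has given up 0.17 e of charge at the transition state, and partner A has taken up 0.17 e of charge at the transition state. Sulfur is worth a look here: S7 starts with 0.33 e on S7 at the reactant end of the path, and the saddle point has 0.64 e on S7 at the transition state.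

Energies now. The level is ωB97M-V/def2-TZVP//B3LYP-D3(BJ)/def2-SVP in the gas phase, the energies are given in free energy (harmonic, 1 atm) and a barrier is counted from the separated molecules, unless something else is named. For the bending cost, the 18.4 kcal/mol of electronic energy to distort partner A, the 17.6 kcal/mol of electronic energy to distort partner B and the electronic interaction energy of -27.1 kcal/mol between them add up to the barrier of 8.9 kcal/mol in electronic energy above the separated molecules at B3LYP-D3(BJ)/def2-SVP in the gas phase.

How high is the barrier proper? The calculation gives a 25.4 kcal/mol barrier in free energy (harmonic, 1 atm) above the separated molecules at ωB97M-V/def2-TZVP//B3LYP-D3(BJ)/def2-SVP in the gas phase.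

And where does the step end? The vinyl sulfoxide side comes with a reaction energy that comes to -16.6 kcal/mol in free energy (harmonic, 1 atm) between the separate, relaxed molecules of the two sides at ωB97M-V/def2-TZVP//B3LYP-D3(BJ)/def2-SVP in the gas phase.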